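Both reactants are acrylate esters, `N[O:8][C:2](=[O:7])[CH:4]=[CH2:6]` and `C[O:8][C:2](=[O:7])[CH:4]=[CH2:6]`. In each, O8 is bonded to the carbonyl carbon C2, which carries O7 and is joined through C4 to the terminal methylene carbon C6. The one thing that is changed is the group on O8, an amino group in one member and a methyl group in the other.

Where does that group sit relative to the reacting atoms? O8 is the atom that migrates. The C2-O8 bond breaks and the C6-O8 bond forms, giving the ketenes `N[O:8][CH2:6][CH:4]=[C:2]=[O:7]` and `C[O:8][CH2:6][CH:4]=[C:2]=[O:7]`. The varied group therefore stands directly on an atom that exchanges one bond for another. At the transition state O8, C2, C4 and C6 form a ring of four atoms, with O7 outside it.

What would one expect from the structures alone? The forecaster pictured O8 at the transition state as carrying negative charge beside an electron-poor carbon framework. It reasoned that a nitrogen on O8 would pull electron density away and let the oxygen tolerate that charge better than a methyl group would. The forecaster argued that the same pull should weaken the donation of O8 into the carbonyl group of the reactant, and that this would place the amino reactant closer in energy to its transition state. Both effects were expected to point toward a lower barrier for the amino member, by a clear margin.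

For the energies, barriers are counted from the minimum at the reactant end of the path; unless something else is named they are given in electronic energy, in the gas phase, at ωB97M-V/def2-TZVP//B3LYP-D3(BJ)/def2-SVP. On the order of the two members, the blind forecast that the amino member would have the lower barrier holds: the barrier in electronic energy above the minimum at the reactant end of the path at ωB97M-V/def2-TZVP//B3LYP-D3(BJ)/def2-SVP in the gas phase for the amino member, 61.9 kcal/mol, is lower than that for the methyl member, 66.8 kcal/mol. The blind forecast of 3.0 kcal/mol for the gap by which the amino member would lie below the other, both barriers taken in electronic energy above the minimum at the reactant end of the path at ωB97M-V/def2-TZVP//B3LYP-D3(BJ)/def2-SVP in the gas phase, came out 1.9 kcal/mol too small, which counts as a hit. Stated from one member to the other, the barrier in electronic energy above the minimum at the reactant end of the path at ωB97M-V/def2-TZVP//B3LYP-D3(BJ)/def2-SVP in the gas phase of the amino member lies 4.9 kcal/mol below that of the methyl member.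

What do the two transition states look like? Here by bond order is meant the Wiberg bond order in the IAO basis, by charge the IAO charge, at B3LYP-D3(BJ)/def2-SVP. In both calculations the location of the saddle point along the path is alike: the transition state is central in both members. Across several descriptors, the two members are about the same in the mean share of their change in bond order that the two forming and breaking bonds have made, the charge on C6, the charge on C2 and the synchronicity, all at the transition state.

What differs on the migrating oxygen itself? For this atom, the charge on O8 at the transition state of the amino member, -0.26 e, is more positive than that at the transition state of the methyl member, -0.33 e.

Where does the step end? For the two ketenes, the reaction energy in electronic energy between the minima at the two ends of the path at ωB97M-V/def2-TZVP//B3LYP-D3(BJ)/def2-SVP in the gas phase for the methyl member, 24.2 kcal/mol, is higher than that for the amino member, 20.5 kcal/mol.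

How do the barriers look at the level of the geometries? The amino member has a barrier for the amino member of 59.3 kcal/mol in electronic energy above the minimum at the reactant end of the path at B3LYP-D3(BJ)/def2-SVP in the gas phase. The methyl member has a barrier for the methyl member of 65.0 kcal/mol in electronic energy above the minimum at the reactant end of the path at B3LYP-D3(BJ)/def2-SVP in the gas phase.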